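Which bonds have to be made and broken in the step `C[B:9](C)[CH2:2]/[CH:5]=[CH:1]/c1cccc(C#N)c1>>C[B:9](C)[C@H:1](c1cccc(C#N)c1)[CH:5]=[CH2:2]`, and what does its barrier come to in two kinds of calculation? The step drawn here, read from left to right, is a 1,3-borotropic shift of an allylboron compound.

B9-C1 has to form and B9-C2 has to break. Within the chain of three carbons, C2-C5 rises to a double bond and C5-C1 drops to a single bond. Boron therefore passes from one end of that chain to the other, and C5 remains the middle atom throughout.

The reactant is a neutral molecule with no formal charge on any atom. B9 has three carbon neighbours: two methyl groups and the methylene carbon C2. C2 is joined to C5, and C5 is joined to C1 by a double bond drawn trans. C1 carries a benzene ring, and that ring has a cyano group at the position meta to C1. Neither the ring, the cyano group nor the two methyl groups has a bond on the list of changes, and the methyl groups stay on B9. No hydrogen changes place either: as drawn, C2 has two hydrogens, C5 one and C1 one on both sides of the arrow.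

New in the product are the bond from B9 to C1 and the double bond between C5 and C2. C1 now bears boron, the ring, C5 and its hydrogen, and is a stereocentre, while C2 is a terminal methylene end.

Geometries from B3LYP-D3(BJ)/def2-SVP; on them electronic energies in the gas phase, barriers from the reactant at its lowest located minimum. Between B3LYP/def2-SVP and B3LYP-D3(BJ)/def2-SVP this step's barrier moves by -3.0 kcal/mol: from 19.2 kcal/mol to 16.2 kcal/mol. The 47 steps of its class computed alike show -2.5 kcal/mol in the median for that change, eight of ten between -3.0 kcal/mol and -1.5 kcal/mol: this step lies at the lower edge of that span. In eight of ten or more of these steps the class's median, added to the barrier at B3LYP/def2-SVP, gave the barrier at B3LYP-D3(BJ)/def2-SVP to within 1.0 kcal/mol: on a next step of the class computed alike allow for that much. Tried on this step: 16.7 kcal/mol expected, 16.2 kcal/mol found at B3LYP-D3(BJ)/def2-SVP: off by 0.5 kcal/mol, inside the allowance.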